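In `C/C(Br)=[C:6]1/[CH2:8][C:4](=O)[O:7]1>>CC(Br)=[C:6]=[CH2:8].O=[C:4]=[O:7]`, C6 carries an exocyclic double bond to a carbon bearing a bromine atom and a methyl group, C8 is a methylene group, and C4 carries a carbonyl oxygen. The step drawn here, read from left to right, is a loss of carbon dioxide from a 4-alkylidene beta-lactone to an allene. The four-membered ring of the reactant runs from C6 through C8 and C4 to O7 and closes back on C6, with O7 as the ester oxygen between C4 and C6. Two ring bonds break, C8-C4 and O7-C6, and they stand opposite each other in the ring. The molecule divides into two fragments: one holds C6 and C8, the other holds C4 and O7. C8-C6 rises to a double bond, and C4-O7 rises to a double bond. In the allene, C6 now bears two double bonds; in carbon dioxide, C4 bears two doubly bonded oxygens. The two barriers are taken from the reactant at its lowest located minimum; one level serves throughout, B3LYP-D3(BJ)/def2-SVP, for geometries and harmonic frequencies too; free energies are for an ideal gas at 1 atm, 298.15 K; in this class one molecule passes through the saddle point. Three terms lead from the electronic barrier to the free energy of activation: zero-point energy, thermal enthalpy, and minus the temperature times the entropy, each as a change. A correction of -3.9 kcal/mol leads from this step's barrier of 47.8 kcal/mol in electronic energy to 43.9 kcal/mol in free energy. One molecule keeps its translation and nearly all its rotation: the entropy term alone comes to -1.4 kcal/mol. In the 60 steps counted for this class the median correction is -3.9 kcal/mol, four in five from -4.5 kcal/mol to -3.1 kcal/mol; this step's correction lies inside that range. Taking 3.9 kcal/mol off the electronic barrier of each of these steps gave the one in free energy to within 0.8 kcal/mol in at least four cases in five: the margin to keep. Here: 43.9 kcal/mol with the median correction, 43.9 kcal/mol by the calculation: 0.0 kcal/mol apart, inside the margin.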